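`[CH3:6][OH:5].FC[CH:1]=[O:3]>>[CH2:6]=[O:5].FC[CH2:1][OH:3]`

`[CH3:6][OH:5].c1coc(C[CH:1]=[O:3])c1>>[CH2:6]=[O:5].c1coc(C[CH2:1][OH:3])c1`

The two reactions drawn here belong to one class: read from left to right, each is an uncatalysed transfer of two hydrogens from an alcohol to a carbonyl group.

One group is swapped, and that's the whole difference: the fluoro member has a fluorine atom where the 2-furyl member has a 2-furyl ring. Everything else, start with the alcohol: it's methanol in both members, with H6 on C6 and H5 on O5. The carbonyl partner is an aldehyde in both, C1 double-bonded to O3, with a hydrogen and a methylene carbon also on C1. Note the position: the swapped group hangs on that methylene carbon, next to C1, and that carbon neither gains nor loses a bond as drawn. In the fluoro member the aldehyde is fluoroacetaldehyde, with fluorine bonded straight to the methylene carbon. In the 2-furyl member the methylene carbon carries a furan, a five-membered ring of four carbons and one oxygen, attached through the ring carbon beside the ring oxygen. Bond changes are identical: H6-C1 and H5-O3 form, H6-C6 and O5-H5 break. C6-O5 rises to a double bond, and C1-O3 drops to a single bond. Products: formaldehyde from the methanol each time, plus fluoroethanol for the fluoro member and furylethanol for the 2-furyl member.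

The geometries come from the gas phase for both media; the barriers are told in electronic energy, all of them at B3LYP-D3(BJ)/def2-SVP; two barriers that lie 1.0 kcal/mol or less apart count as too close to call; the zero of both barriers is the separated molecules. In the gas phase the calculation gives 19.6 kcal/mol for the fluoro member and 20.4 kcal/mol for the 2-furyl member: 0.8 kcal/mol apart, and so too close to call. In a conductor-like polarizable continuum model of acetonitrile the barrier is 21.8 kcal/mol for the fluoro member and 22.9 kcal/mol for the 2-furyl member, a gap of 1.1 kcal/mol with the fluoro member as the lower. From the gas phase to the conductor-like model of acetonitrile the fluoro member's barrier moves by +2.2 kcal/mol and the 2-furyl member's by +2.5 kcal/mol; the 2-furyl member's barrier less the fluoro member's makes a gap of +0.8 kcal/mol before the change and of +1.1 kcal/mol after, a move of 0.3 kcal/mol. Among 250 counted pairs that 226 reactions of the class form, 2.4 kcal/mol is the median size of a barrier's move and 0.4 kcal/mol that of a gap's; eight of ten gaps move by 0.9 kcal/mol or less; 136 of the pairs have a gap that is called in the gas phase: in the conductor-like model of acetonitrile the order is kept in 111 of these, turned round in none and too close to call in 25; this pair is one of those counted. Should a further pair of this class come up, the gap in the conductor-like model of acetonitrile is estimated as the gap in the gas phase, plus or minus 0.9 kcal/mol in eight cases of ten; a barrier by itself moves by 2.4 kcal/mol in the median, at least twice as far as a gap (0.4 kcal/mol); these numbers are on the change of medium alone, not on how true the continuum model is. The gap of this pair moves by 0.3 kcal/mol, which lies within the 0.9 kcal/mol of eight in ten; and an order that cannot be called in the gas phase is called in the conductor-like model of acetonitrile: the lower barrier is the fluoro member's.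

How often such an estimate holds was counted on some computed cases of the class; for further cases it may hold less often.

With the geometries unchanged, a better level, ωB97M-V/def2-TZVP, gives gas-phase barriers of 29.0 kcal/mol for the fluoro member and 28.7 kcal/mol for the 2-furyl member. In acetonitrile, by the same solvent shifts as above, they become 31.2 kcal/mol for the fluoro member and 31.2 kcal/mol for the 2-furyl member, so there the two barriers are too close to rank.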